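Start at the reactant end of the path, before any bond has started to change. There is one molecule here, `N#Cc1cccc(CCOC=O)c1`: a benzene ring with two substituents, a cyano group and a two-carbon chain that ends in a formate ester. The step as drawn is `N#Cc1cccc([CH2:6][CH2:5][O:3][CH:2]=[O:9])c1>>N#Cc1cccc([CH:6]=[CH2:5])c1.[O:3]=[CH:2][OH:9]`. As drawn, from left to right, this step is an ester pyrolysis (syn elimination of an acid from a carboxylic or carbonic ester).

Read the labels along the chain. C6 is the carbon attached to the benzene ring, and it carries two hydrogens, one of them named H6. C5 is the next carbon out, a methylene group with O3 as its one heavy neighbour besides C6. O3 is the single-bonded oxygen of the ester and links C5 to C2. C2 is the formyl carbon: it carries one hydrogen, O3 and the carbonyl oxygen O9, and the acid side of the ester has no alkyl group. The cyano group stands on the benzene ring, one ring carbon removed from the carbon that bears the chain, so it is attached to none of the reacting atoms. The benzene ring touches the reacting atoms at C6 alone.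

On the product side stand two molecules. The chain has become a vinyl group on the same benzene ring, with the cyano group still in place: `C=Cc1cccc(C#N)c1`. The acid part of the ester leaves as formic acid, `O=CO`.

Now the bonds. H6 has to move from carbon to oxygen: the H6-C6 bond breaks, and the new H6-O9 bond forms. C5-O3 breaks as well, and that is what separates the two product molecules. So one bond forms and two break as drawn. Three further bonds change order. C6-C5 rises to a double bond, which gives the vinyl group. O3-C2 rises to a double bond, and C2-O9 drops to a single bond: the carbonyl has moved from O9 to O3, and O9 ends up as the hydroxyl oxygen of the acid, with the former H6 on it. Trace the loop: H6, C6, C5, O3, C2, O9, and back to H6. At the saddle point these reacting atoms form a ring of six atoms.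

How far a bond has come means the share that it has made of its change in Wiberg bond order between the path's two ends; energies are electronic, at B3LYP-D3(BJ)/def2-SVP, in the gas phase, counted from the minimum at the reactant end of the path. 44.6 kcal/mol is the barrier, +8.3 kcal/mol the reaction energy. The saddle point in numbers: H6-O9 1.25 Å (bond order 0.41), H6-C6 1.38 Å (bond order 0.40) and C5-O3 1.90 Å (bond order 0.44). 54%: so far, on the mean, the three forming and breaking bonds have come at the saddle point; over 68 steps of the class, computed alike, the median is 53%, and the middle eight tenths run from 50% to 55%: this step lies at the upper edge of that span, within a point of its end. Up to a reaction energy of +9.2 kcal/mol, their median, these steps make up the less uphill half, with saddle points at a median of 52%; the other half at 54%: 2 points apart, the less uphill half the less far along, but step by step the tie is weak (a correlation of +0.36 between reaction energy and progress; under +0.50): in this class the two halves do not part clearly; this step is of the less uphill half. Beside two other classes computed alike, from the most downhill on, each with its median reaction energy and the median of how far the bonds have come at its saddle points: a gas-phase insertion of a singlet carbene into the O-H bond of a single alcohol molecule, 31 steps: -60.7 kcal/mol, 59%; a Chapman rearrangement, 111 steps: -18.7 kcal/mol, 46%; this step's class, 68 steps: +9.2 kcal/mol, 53%. Within 3 points of the median of this step's class: there lie eight of ten or more of its steps, and so much a next step of the class has to allow for.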